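Both paths start from the same two molecules: the three-atom chain `[N-:7]=[N+:4]=[O:6]` and the ring alkene `CCC[C:3]1=[CH:2]CCC1`. In the chain, N4 stands in the middle, with N7 at one end and O6 at the other. The alkene is a five-membered carbon ring with a double bond between C2 and C3. C3 carries the propyl group and C2 carries a hydrogen. On either path, each end of the chain bonds to one alkene carbon, and a new five-membered ring, fused to the old one, closes in one step. C2-C3 drops to a single bond, and O6-N4 drops to a single bond.

Which end of the chain goes to which carbon? That is the fork. The path with the propyl-bearing carbon at nitrogen is drawn as `[N-:7]=[N+:4]=[O:6].CCC[C:3]1=[CH:2]CCC1>>CCC[C@@:3]12CCC[C@@H:2]1[O:6][N:4]=[N:7]2`. Here O6-C2 forms and N7-C3 forms, and the new ring runs C2, O6, N4, N7, C3. The path with the propyl-bearing carbon at oxygen is drawn as `[N-:7]=[N+:4]=[O:6].CCC[C:3]1=[CH:2]CCC1>>CCC[C@@:3]12CCC[C@@H:2]1[N:7]=[N:4][O:6]2`. Here O6-C3 forms and N7-C2 forms, and the new ring runs C3, O6, N4, N7, C2. Three questions stay open. What do the two transition states look like, how high is each barrier, and can the calculation separate the two paths?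

Take the propyl-bearing carbon at nitrogen path. The reacting atoms form a ring of five atoms at its transition state, and the optimised structure has lengths of 2.12 Å for O6-C2 and 2.04 Å for N7-C3 at the transition state of the propyl-bearing carbon at nitrogen path. To follow the progress of each new bond, note that the bond orders are of Wiberg's kind, in the IAO basis, at B3LYP-D3(BJ)/def2-SVP. On this scale, O6-C2 stands at 34% of its change in bond order at the transition state of the propyl-bearing carbon at nitrogen path, and N7-C3 stands at 42% of its change in bond order.

The other path also passes through a ring of five reacting atoms. Its optimised structure has lengths of 2.17 Å for O6-C3 and 2.03 Å for N7-C2 at the transition state of the propyl-bearing carbon at oxygen path. On the same scale, O6-C3 stands at 31% of its change in bond order, and N7-C2 stands at 43% of its change in bond order.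

Where do these saddle points stand between the two sides of the reaction? In the calculation, the transition state is early in both paths.

How high are the barriers? For all that comes next, unless something else is named, barriers are counted from the separated molecules and given in electronic energy, in the gas phase, at ωB97M-V/def2-TZVP//B3LYP-D3(BJ)/def2-SVP. With the two paths side by side, the barrier in electronic energy above the separated molecules at ωB97M-V/def2-TZVP//B3LYP-D3(BJ)/def2-SVP in the gas phase on the propyl-bearing carbon at nitrogen path, 27.1 kcal/mol, and that on the propyl-bearing carbon at oxygen path, 26.1 kcal/mol, are about the same.

Can the calculation separate them? The gap comes out like this: the barrier in electronic energy above the separated molecules at ωB97M-V/def2-TZVP//B3LYP-D3(BJ)/def2-SVP in the gas phase of the propyl-bearing carbon at oxygen path and that of the propyl-bearing carbon at nitrogen path lie 1.0 kcal/mol apart, which counts as about the same. On the two paths as a pair, the propyl-bearing carbon at oxygen path and the propyl-bearing carbon at nitrogen path lie too close to name a winner.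

What of the two fused products, set against the separated starting molecules? For these, the reaction energy in electronic energy between the separate, relaxed molecules of the two sides at ωB97M-V/def2-TZVP//B3LYP-D3(BJ)/def2-SVP in the gas phase on the propyl-bearing carbon at nitrogen path, -17.3 kcal/mol, and that on the propyl-bearing carbon at oxygen path, -17.7 kcal/mol, are about the same.

One comparison remains, at the level used for the geometries: the barrier in electronic energy above the separated molecules at B3LYP-D3(BJ)/def2-SVP in the gas phase on the propyl-bearing carbon at nitrogen path, 21.7 kcal/mol, is higher than that on the propyl-bearing carbon at oxygen path, 20.5 kcal/mol.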